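How does this ketene join this alkyne, and which bond do I watch on the way?

Let us begin with the drawing, which holds the whole step: `O=[C:7]=[C:3](F)F.CC[C:1]#[C:5]c1ccco1>>CC[C:1]1=[C:5](c2ccco2)[C:7](=O)[C:3]1(F)F`. Take the ketene on the left, `O=[C:7]=[C:3](F)F`. C3 bears two fluorine atoms and is double-bonded to C7, and C7 is double-bonded to the oxygen. Now take the alkyne, `CC[C:1]#[C:5]c1ccco1`. C1 and C5 are joined by the triple bond; C1 carries the ethyl group, and C5 carries the furan ring, attached at the ring carbon next to the ring oxygen.

Now look across the arrow. The product holds a four-membered ring. Its members are C1, C5, C7 and C3. C3-C1 forms and C7-C5 forms, so the carbon bearing the fluorine atoms is now bonded to the carbon bearing the ethyl group, and the carbonyl carbon to the carbon bearing the furan ring. C3-C7 is drawn double on the left and single on the right; C5-C1 is drawn triple on the left and double on the right. The oxygen stays on C7, and the fluorine atoms stay on C3.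

The step drawn here, read from left to right, is a [2+2] cycloaddition of a ketene with an alkyne to a cyclobutenone.

That leaves two new bonds to follow, so let us walk the path from the reactant end and ask our questions as we go. One convention for the energies: unless the sentence names something else, read every energy as electronic energy at B3LYP-D3(BJ)/def2-SVP in the gas phase and every barrier as measured from the complex of the two partners. One for the bonds: by bond order is meant the Wiberg bond order in the IAO basis, by charge the IAO charge.

Put your finger on C3 and C1, and on C7 and C5: once 1% of the stretch of the path in which the bonds change lies behind, the electronic energy at B3LYP-D3(BJ)/def2-SVP in the gas phase has come to 4.3 kcal/mol above the complex of the two partners; C3-C1 measures 2.94 Å (bond order 0.01), C7-C5 measures 2.40 Å (0.11).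

Where does the transition state lie? The transition state lies at 17% of the stretch of the path in which the bonds change. The calculation puts the climb at a barrier of 7.2 kcal/mol above the complex of the two partners, in electronic energy at B3LYP-D3(BJ)/def2-SVP in the gas phase. Beside it stands a barrier of 8.7 kcal/mol above the complex of the two partners, in electronic energy at ωB97M-V/def2-TZVP//B3LYP-D3(BJ)/def2-SVP in the gas phase.

Now to the two new bonds, C3-C1 and C7-C5. How far have they come at the transition state? At the transition state the two forming bonds stand, on average, at 21% of their change in bond order; under 40% counts as early and over 60% as late, so it is early; the per cent of the stretch measures something else, the place on the way. Which of them has come further there? At the transition state, C7-C5 is further along than C3-C1. And do they change together or one after the other? Along the path C3-C1 lags behind C7-C5. Where on the stretch does each bond pass the midpoint of its change? C7-C5 reaches half of its change at 22% of the stretch of the path in which the bonds change, and C3-C1 reaches half of its change at 68% of that stretch. Seen as a whole, the path runs in two stages through a single transition state, with no minimum between them.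

Return to C3-C1 and C7-C5: once 50% of the stretch of the path in which the bonds change lies behind, the electronic energy at B3LYP-D3(BJ)/def2-SVP in the gas phase has come to 1.8 kcal/mol above the complex of the two partners; C3-C1 measures 2.49 Å (bond order 0.30), C7-C5 measures 1.57 Å (0.77).

From the point at 50% of that stretch the energy has 74.1 kcal/mol yet to fall to the minimum at the product end of the path. For the whole step the calculation finds a -72.3 kcal/mol reaction energy between the minima at the two ends of the path, in electronic energy at B3LYP-D3(BJ)/def2-SVP in the gas phase.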